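Two drawings in front of me: `N[C:1](N)=[NH:3].C[C:4](C)=[CH2:5]>>C[C:4]1(C)[NH:3][C:1](N)(N)[CH2:5]1` is the first reaction, and `C[NH:10][C:11]1=N[CH:7]1C.C[CH:12]=[CH2:14]>>C[CH:12]([CH3:14])[CH:7](C)N=[C:11]=[N:10]C` is the second reaction. I read them atom by atom and commit to what I see.

I take the first reaction now. One partner is built round a single carbon, C1. C1 bears two amino groups and a double bond to N3, and N3 carries a hydrogen. The other partner is an alkene. C4 bears two methyl groups and a double bond to C5, and C5 is a methylene end. Neither partner has a ring. Neither has a formal charge.

Now I pair the ends. C5 meets C1, and the C5-C1 bond forms. N3 meets C4, and the C4-N3 bond forms. Each new bond joins one partner to the other. C4-C5 drops to a single bond. C1-N3 drops to a single bond. Nothing breaks as drawn. I walk round the product: C1, C5, C4, N3, and back to C1. That is a ring of four atoms, with one nitrogen in it. C1 still bears three nitrogens, and C5 is now its fourth neighbour. C4 still bears its two methyl groups, and N3 is its new neighbour. No hydrogen moves: each one sits at the end on the atom that carried it at the start. What is there at the end that was not there at the start? A ring is there, and both double bonds of the start are gone.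

The level is ωB97M-V/def2-TZVP on geometries from B3LYP-D3(BJ)/def2-SVP in the gas phase throughout; each barrier is counted from the separated molecules. A frequency calculation at B3LYP-D3(BJ)/def2-SVP gives the zero-point and thermal terms; the temperature is 298.15 K. From electronic energy to free energy, the first reaction's barrier in kcal/mol reads 53.5 (electronic energy), 53.6 (zero-point energy added), 53.1 (enthalpy), 65.6 (free energy, harmonic, 1 atm), 64.1 (free energy, low modes after Grimme, 1 M).

I turn to the second reaction. This drawing starts with a ring. One partner has a ring of three atoms: C11, C7 and a nitrogen with no label. C11 has a double bond to that ring nitrogen. C7 carries a methyl group and a hydrogen. Outside the ring, N10 hangs from C11. N10 carries a methyl group and the hydrogen H10. The other partner is again an alkene. C12 bears a methyl group and a hydrogen, and C14 is a methylene end.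

Now I trace the changes. H10 leaves N10 and ends on C14. The N10-H10 bond breaks, and the C14-H10 bond forms. The ring opens at C7-C11, which breaks. C7 finds a new partner in C12, and the C7-C12 bond forms. That makes two bonds that form and two that break. N10-C11 rises to a double bond. C12-C14 drops to a single bond. The ring nitrogen stays on C7 and keeps its double bond to C11. I read along the product: a methyl group, N10, C11, the old ring nitrogen, C7. C11 now stands between two double bonds, one to each nitrogen. C14 has become a methyl group on C12. C12 bears two methyl groups, a hydrogen and C7. The product has no ring at all.

For the second reaction, in kcal/mol: 54.1 in electronic energy, 52.6 with zero-point energy, 51.9 as an enthalpy, 65.0 as a free energy (harmonic, 1 atm), 63.3 as a free energy (low modes after Grimme, 1 M). From 1 atm to 1 M both free-energy barriers fall by 1.9 kcal/mol at 298.15 K (RT ln 24.46): in each reaction two molecules become one saddle point. Apart from the standard state, the last step moves the first reaction's barrier by +0.4 and the second's by +0.2 kcal/mol: the low modes' treatment after Grimme.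

Back to the two drawings. Both reactions start from an alkene with a methylene end, and in both that alkene's double bond ends as a single bond. Both start with a carbon-nitrogen double bond too. In the first reaction that double bond is one of the bonds that change. In the second reaction it survives into the product. The first reaction closes a ring, and the second reaction opens one. The alkene carbons of the first reaction each take on a new neighbour, one carbon and one nitrogen. Those of the second reaction take on one carbon and one hydrogen. The first alkene bears two methyl groups on one carbon, and the second alkene bears one methyl group. Side by side, then, in the second reaction a hydrogen is among the atoms whose bonds form or break, in the first reaction none is; both start from two molecules and end as one; the two are paired because their electronic barriers lie within 5.0 kcal/mol, their heavy atoms within three, they share no molecule and are not of one class. The two barriers lie within 1.0 kcal/mol of each other at both ends of the series, in electronic energy and in free energy (low modes after Grimme, 1 M). Zero-point energy changes the first reaction's barrier less the second's by +1.6, the step to enthalpy by +0.2, the step to free energy by -0.6 and the last step by +0.2 kcal/mol: +1.4 kcal/mol in all, from -0.6 kcal/mol in electronic energy to +0.8 kcal/mol in free energy (low modes after Grimme, 1 M); a plus raises the first reaction's barrier against the second's. The largest of the four parts is that of zero-point energy; in 57 of every 100 pairs of this kind (a hydrogen at the changing bonds in one reaction alone; both from two molecules to one) chosen as this one is, computed alike, in which one step leads at all, the same step leads; what zero-point energy gives, the step to free energy takes back in part. Zero-point energy shifts the second reaction's barrier by -1.5 and the first reaction's by +0.1 kcal/mol; the lower of the two steps is the second reaction's.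

N10-H10 breaks in the second reaction, and it sits on the nitrogen that hangs from the ring at C11. Before anything changes the first reaction has thirteen bonds to hydrogen as drawn, the second fourteen. The first reaction has thirteen modes above 2,500 cm-1 in the two separate molecules and thirteen at the saddle point; the second has fourteen and thirteen; in both the first count equals the number of bonds to hydrogen atoms; N10-H10, the one bond to hydrogen that breaks in the second reaction, stands beside one such mode that is missing at its saddle point; the first reaction has no bond to hydrogen that breaks and keeps every such mode. Of the two zero-point steps the modes above 2,500 cm-1 give -0.2 in the first reaction and -5.3 kcal/mol in the second, the lower in the second reaction; all other modes together give +0.3 in the first and +3.8 kcal/mol in the second. In this pair, as in 67 of 100 of its kind, the lower zero-point step is that of the reaction with a hydrogen among the atoms whose bonds form or break; here every pair of the kind is counted, whichever step leads, and only the two zero-point steps are compared. The modes above 2,500 cm-1 are the stretches of the bonds to hydrogen; in the second reaction the hydrogen whose bond breaks has no such stretch at the saddle point, and that stretch's zero-point energy comes off the barrier; all other modes together close again 3.5 kcal/mol of the gap of 5.1 kcal/mol that the modes above 2,500 cm-1 put between the two zero-point steps.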